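`[H]/N=[C:7](\[N:5]=[C:4](N)N)[NH2:2]`

The bond to be made is C4-N2 and the bond to be broken is C7-N2 in the reaction `[H]/N=[C:7](\[N:5]=[C:4](N)N)[NH2:2]>>N=[C:7]=[N:5][C:4](N)(N)[NH2:2]`. The bonds that change in this step: a carbon-nitrogen bond forms, a carbon-nitrogen bond breaks, a carbon-nitrogen single bond becomes a double bond and a carbon-nitrogen double bond becomes a single bond; the members of its class, steps that start from one molecule, drawn from a public data set and recomputed here, share this pattern. For the class it counts which bonds change and which of them share an atom, nothing else in the molecule; no member has more than 10 non-hydrogen atoms. The reactant is a single open-chain molecule of two carbons and five nitrogens, with N5 as the one link between C4 and C7. C7 carries three nitrogens: the amino nitrogen N2 with its two hydrogens, an imino group with one hydrogen on its nitrogen, and N5, to which it is singly bonded. C4 carries N5 through a double bond and two further amino groups, and it has no bond to N2. The group that changes its carbon is the amino group of N2, which passes from C7 to C4 across N5. At the saddle point the reacting atoms C4, N5, C7 and N2 form a ring of four atoms. C4-N5 drops to a single bond, and C7-N5 rises to a double bond. The product is a carbodiimide: C7 now stands between two double bonds, one to the imino nitrogen and one to N5, and bears no amino group, while C4 now bears three amino groups beside N5. Geometries from B3LYP-D3(BJ)/def2-SVP; on them electronic energies in the gas phase, barriers from the minimum at the reactant end of the path. From B3LYP-D3(BJ)/def2-SVP to ωB97M-V/def2-TZVP this step's barrier goes from 53.8 kcal/mol to 50.9 kcal/mol: by -2.9 kcal/mol. That move has a median of -1.3 kcal/mol in its class (116 steps computed alike) and runs from -3.4 kcal/mol to +0.4 kcal/mol in eight of ten: this step lies inside that span. Here the allowance outweighs the class's median move, -1.3 kcal/mol; the barrier at ωB97M-V/def2-TZVP of a next step computed alike is estimated by its barrier at B3LYP-D3(BJ)/def2-SVP with the class's median added, give or take 2.1 kcal/mol: the sum lay that near in eight of ten or more of the steps counted. With nothing added this step's barriers at B3LYP-D3(BJ)/def2-SVP and at ωB97M-V/def2-TZVP lie 2.9 kcal/mol apart; with the median added the sum reads 52.5 kcal/mol and misses by 1.6 kcal/mol: within the allowance. This step is one of the 116 steps counted.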